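Shown `C#C/[CH:5]=[CH:7]\[C:3](C)(C)[CH2:1][CH3:6]>>C#C[CH2:5][CH:7]=[C:3](C)C.[CH2:6]=[CH2:1]`, the forecaster pictured a ring of six atoms: C5, C7, C3, C1, C6 and H6. Read the reactant `C#C/[CH:5]=[CH:7]\[C:3](C)(C)[CH2:1][CH3:6]` along that chain. C5 carries the alkyne and is double-bonded to C7. C7 is joined to C3, which carries two methyl groups. C3 is joined to C1, and C1 to C6, the end methyl that holds H6. On the product side stand `C#C[CH2:5][CH:7]=[C:3](C)C` and `[CH2:6]=[CH2:1]`. Getting there takes six bond changes: C5-H6 forms, C6-H6 breaks, C3-C1 breaks, C7-C5 drops to a single bond, and both C3-C7 and C1-C6 rise to double bonds.

How high should that climb be? The forecaster reasoned that the two methyl groups would weaken C3-C1 somewhat, because that bond ends at a quaternary carbon. It thought the trisubstituted C3-C7 double bond of the product would be well stabilized. Both features were expected to lower the barrier. Against them, the forecaster argued that H6 landing on C5 would cost the conjugation between the alkene and the alkyne. It also judged that the alkyne would make C5 a slightly worse acceptor of hydrogen. On balance the forecaster concluded that the helping features would slightly outweigh the hindering ones.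

The forecaster then turned to the shape of the saddle point. It pictured C3-C1 as long at the transition state. It expected C6-H6 to be stretched well past its resting length yet unbroken, with H6 about midway between C6 and C5. The forecaster expected the bonds in such a ring to change fairly evenly, and it expected the transition state near the middle of the path, neither like the reactant nor like the products.

Now for the calculation, beginning with the form of the path. The path runs in one stage. What follows is electronic energy at ωB97M-V/def2-TZVP on geometries from B3LYP-D3(BJ)/def2-SVP in the gas phase wherever nothing else is named, with each barrier counted from the minimum at the reactant end of the path. For the height of the climb, the barrier in electronic energy above the minimum at the reactant end of the path in the gas phase, always with the saddle point and the minima on both sides as optimised at B3LYP-D3(BJ)/def2-SVP, comes to 55.2 kcal/mol at B3LYP-D3(BJ)/def2-SVP, 60.4 kcal/mol at M06-2X/def2-TZVP and 62.0 kcal/mol at ωB97M-V/def2-TZVP. The blind forecast of 52.0 kcal/mol for the barrier in electronic energy above the minimum at the reactant end of the path at ωB97M-V/def2-TZVP//B3LYP-D3(BJ)/def2-SVP in the gas phase was 10.0 kcal/mol too low. The balance of the whole step comes out as a 24.9 kcal/mol reaction energy in electronic energy between the minima at the two ends of the path at ωB97M-V/def2-TZVP//B3LYP-D3(BJ)/def2-SVP in the gas phase.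

From the heights we go to the atoms at the top of the climb, and a chemist would look at the hydrogen's old bond here. The optimised structures have C6-H6 measuring 1.10 Å at the reactant end of the path and C6-H6 measuring 1.36 Å at the transition state. The forecast of 1.40 Å for C6-H6 was 0.04 Å too long, which counts as a hit. The next bond to ask about is C3-C1, the carbon-carbon bond that has to go. Here the calculation has C3-C1 measuring 1.56 Å at the reactant end of the path and C3-C1 measuring 2.36 Å at the transition state. The forecast of 2.15 Å for C3-C1 was 0.21 Å too short. At the receiving end of the hydrogen's trip, the path has C5-H6 measuring 1.43 Å and C5-H6 measuring 1.10 Å at the product end of the path. Comparing the two carbons that share H6, C6-H6 at the transition state, 1.36 Å, is shorter than C5-H6, 1.43 Å.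

Lengths tell one part of this, and the electrons tell another. The charges are IAO charges and the bond orders are of Wiberg's kind, in the IAO basis, at B3LYP-D3(BJ)/def2-SVP. The migrating hydrogen carries 0.13 e on H6 at the reactant end of the path and 0.16 e on H6 at the transition state. Its new partner carries -0.18 e on C5 at the reactant end of the path and -0.23 e on C5 at the transition state. Its old partner carries -0.38 e on C6 at the reactant end of the path and -0.36 e on C6 at the transition state.

The three bonds that form or break have C5-H6 with a bond order of 0.41, C6-H6 with a bond order of 0.48 and C3-C1 with a bond order of 0.31. Along the carbon frame the saddle point has C1-C6 with a bond order of 1.46, C3-C7 with a bond order of 1.53 and C7-C5 with a bond order of 1.27. For the two bonds that break, the bond order of C3-C1 at the transition state, 0.31, is smaller than that of C6-H6, 0.48.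

Those orders can be set on a scale from start to finish. C5-H6 stands at 45% of its change in bond order at the transition state, and C6-H6 stands at 50% of its change in bond order. C3-C1 stands at 68% of its change in bond order. Bond by bond, at the transition state, C3-C1 is further along than C5-H6, and at the transition state, C3-C1 is further along than C6-H6. The bonds thus change less evenly than the forecaster expected. On average the three forming and breaking bonds stand at 55% of their change in bond order at the transition state. The blind forecast that the transition state would be central holds: the transition state is central.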